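Notes to self on a pair of four-centre exchanges between two enamines. Reading the drawn structures: the partner common to both members is `C/[CH:4]=[CH:7]\N`, where C4 carries a methyl group and C7 carries an amino group. The other partner is `C=[C:6](C)[NH2:8]` in the methyl member and `C=[CH:6][NH2:8]` in the hydrogen member. In both, C6 carries the amino nitrogen N8 and a double bond to a terminal methylene carbon. The one change is the group on C6, methyl or hydrogen. That puts it directly on a reacting atom. Written out for the methyl member: `C/[CH:4]=[CH:7]\N.C=[C:6](C)[NH2:8]>>C=[C:6](C)[CH:7](N)[CH:4](C)[NH2:8]`. C6-C7 forms, N8-C4 forms, C6-N8 breaks, and C7-C4 drops to a single bond. The reacting atoms make a ring of four atoms at the transition state.

What would one expect from the structures alone? The forecaster pictured C6 as a carbon that would carry some positive charge while giving up its nitrogen. The forecaster reasoned that a methyl group on C6 would get in the way of the new carbon-carbon bond and should add something to the barrier. The forecaster argued that the same methyl group would feed electrons to C6 and should support it as the bond to nitrogen weakens. The forecaster judged that the electronic help would outweigh the other effect, and it reasoned that the methyl member should therefore have the lower barrier, with the gap expected to stay limited.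

Conventions before any energy: energies are given in electronic energy at B3LYP-D3/TZVP in the gas phase, unless something else is named, and a barrier is counted from the separate reactants, each as the data set optimised it on its own. The energies are the RGD1 data set's own, at B3LYP-D3/TZVP; the set assigned each saddle point to its reaction with a trained classifier and reports no path followed from any of them at a DFT level; bond orders and charges are ours, at B3LYP-D3(BJ)/def2-SVP on the data set's geometries. On which member has which barrier, the blind forecast that the methyl member would have the lower barrier does not hold: the barrier in electronic energy at B3LYP-D3/TZVP in the gas phase (above the separate reactants, each as the data set optimised it on its own) for the hydrogen member, 62.7 kcal/mol, is lower than that for the methyl member, 63.8 kcal/mol. As for the size of the difference: the blind forecast of 2.0 kcal/mol for the gap by which the methyl member would lie below the other, both barriers taken in electronic energy at B3LYP-D3/TZVP in the gas phase (above the separate reactants, each as the data set optimised it on its own), came out 3.1 kcal/mol too large. Said from one member to the other, the barrier in electronic energy at B3LYP-D3/TZVP in the gas phase (above the separate reactants, each as the data set optimised it on its own) of the methyl member lies 1.1 kcal/mol above that of the hydrogen member.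

Now the two saddle points, bond by bond. A word on definitions: bond orders are Wiberg bond orders in the IAO basis and charges are IAO charges, at B3LYP-D3(BJ)/def2-SVP on the data set's geometries. The methyl group stands on C6. The bond to ask about next is the new carbon-carbon one: C6-C7 at the transition state of the methyl member, 2.04 Å, is longer than C7-C6 at the transition state of the hydrogen member, 1.81 Å. Then the bond that C6 gives up: N8-C6 at the transition state of the hydrogen member, 1.50 Å, and C6-N8 at the transition state of the methyl member, 1.51 Å, are about the same. For the new bond from nitrogen to C4, the optimised structures show that N8-C4 at the transition state of the methyl member, 1.77 Å, is shorter than C4-N8 at the transition state of the hydrogen member, 1.89 Å. Within each member: at the transition state of the methyl member, C6-C7 is further along than C6-N8, and at the transition state of the methyl member, C6-N8 is less advanced than N8-C4. For the other one, at the transition state of the hydrogen member, N8-C6 is less advanced than C7-C6, and C4-N8 is further along than N8-C6 at the transition state of the hydrogen member. On position, the transition state is central in both members. For the product side, the reaction energy in electronic energy at B3LYP-D3/TZVP in the gas phase (between the molecules of the two sides, each as the data set optimised it on its own) for the hydrogen member, -11.0 kcal/mol, and that for the methyl member, -11.6 kcal/mol, are about the same.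

Charges on the four ring atoms, member against member. At the substituted carbon, the charge on C6 at the transition state of the methyl member, 0.13 e, is more positive than that at the transition state of the hydrogen member, 0.00 e. At its new bonding partner, the charge on C7 at the transition state of the hydrogen member, -0.11 e, is more positive than that at the transition state of the methyl member, -0.20 e. On the carbon that receives nitrogen, the charge on C4 at the transition state of the hydrogen member, 0.00 e, and that at the transition state of the methyl member, 0.01 e, are about the same. That leaves the nitrogen: the charge on N8 at the transition state of the methyl member, -0.32 e, is more positive than that at the transition state of the hydrogen member, -0.36 e. Which charge goes with the barrier in this pair?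

In this pair the lower barrier in electronic energy at B3LYP-D3/TZVP in the gas phase goes with the more negative charge on N8 at the transition state.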